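`C/[N+:1]([O-:9])=[CH:6]/C1CC1.N#CC[C:3]#[CH:8]>>C[N:1]1[O:9][CH:8]=[C:3](CC#N)[C@@H:6]1C1CC1`

`C/[N+:1]([O-:9])=[CH:6]/C1CC1.FC(F)[C:3]#[CH:8]>>C[N:1]1[O:9][CH:8]=[C:3](C(F)F)[C@@H:6]1C1CC1`

One class holds both reactions shown: taken from left to right as drawn, either one is a 1,3-dipolar cycloaddition of a nitrone to an alkyne.

One group is swapped between the two drawings: the cyanomethyl member carries a cyanomethyl group where the difluoromethyl member carries a difluoromethyl group. On the left-hand side of either member stand two separate molecules. One is the same nitrone in both, with a methyl group on N1, a cyclopropyl ring on C6, a formal positive charge on N1 and a formal negative charge on O9. The other is a terminal alkyne, with a hydrogen on C8. On the right-hand side stands one neutral molecule, and its five-membered ring runs N1, O9, C8, C3, C6. That molecule has two bonds that the left-hand side lacks: C6-C3 and O9-C8 are new. C6-N1 drops to a single bond, and C3-C8, a triple bond on the left, is a double bond on the right. No pair of bonded atoms on the left is parted on the right. The changed group stands directly on C3, an atom whose bonds change, on both sides of each reaction: on the left at the inner end of the alkyne, on the right on the ring carbon joined to C6 and C8.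

Lower means further towards the negative; at 1.0 kcal/mol or less apart, two reaction energies are too close to call; the four numbers rest on the structures optimised in the gas phase; the four reaction energies are electronic energies, computed at B3LYP-D3(BJ)/def2-SVP; for both members the reaction energy is taken between the separate, relaxed molecules of the two sides, right-hand side less left-hand side. The cyanomethyl member has a reaction energy of -52.5 kcal/mol in the gas phase, the difluoromethyl member one of -55.6 kcal/mol, so that the difluoromethyl member lies 3.1 kcal/mol lower. In a conductor-like polarizable continuum model of toluene, -49.1 kcal/mol is computed as the reaction energy of the cyanomethyl member, -52.2 kcal/mol as that of the difluoromethyl member: a difference of 3.1 kcal/mol, and the difluoromethyl member lies lower. The difference, the difluoromethyl member's reaction energy less the cyanomethyl member's, is itself a reaction energy: that of a formal exchange, the difluoromethyl member's reaction run forwards and the cyanomethyl member's run backwards. The cyanomethyl member's reaction energy shifts by +3.4 kcal/mol between the gas phase and the conductor-like model of toluene; the difluoromethyl member's shifts by +3.4 kcal/mol; the difference is -3.1 kcal/mol both times: unchanged to the tenth. For this class the count runs over 301 pairs, which draw on 307 reactions: signs aside, the median is 2.9 kcal/mol for a reaction energy's shift and 0.2 kcal/mol for a difference's change, and 0.5 kcal/mol bounds the change in eight pairs out of ten; a lower member is named in the gas phase in 193 pairs; in the conductor-like model of toluene that member stays lower in 183, gives way in none, and the call is too close in 10; this pair is part of that count. In the case of one more pair from this class, the difference in the conductor-like model of toluene can be put equal to the one in the gas phase, a rule that is off by 0.5 kcal/mol or less eight times out of ten; of the 193 ranked pairs the ranking survives in 183; one reaction energy alone shifts by 2.9 kcal/mol in the median, at least double the 0.2 kcal/mol of a difference; the 0.5 kcal/mol reflects how the differences scatter, not how accurate the continuum model is. In this pair the difference is the same to the tenth at both settings, within the rule's 0.5 kcal/mol; the difluoromethyl member stays the lower member, in the gas phase and in the conductor-like model of toluene.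

How often such an estimate holds was counted on some computed cases of the class; for further cases it may hold less often.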